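The reacting atoms carry their groups in plain view in the drawn reaction, `COC(=O)[N-:8][N+:7](C)=[CH2:9].CO[CH:1]=[CH2:6]>>COC(=O)[N:8]1[N:7](C)[CH2:9][C@H:1](OC)[CH2:6]1`. The step drawn here, read from left to right, is a 1,3-dipolar cycloaddition of an azomethine imine to an alkene.

The azomethine imine `COC(=O)[N-:8][N+:7](C)=[CH2:9]` holds three reacting atoms in an open chain: N8, N7 and C9. N8 carries the formal negative charge and bears a methoxycarbonyl group, attached through its carbonyl carbon; it has no hydrogen. N7 carries the formal positive charge, bears a methyl group, and is joined to N8 by a single bond and to C9 by a double bond. C9 is a methylene end with two hydrogens and no other substituent. The alkene `CO[CH:1]=[CH2:6]` supplies two reacting atoms, C1 and C6, joined by a double bond. C1 bears a methoxy group, attached through its oxygen, and one hydrogen; C6 is a methylene end with two hydrogens.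

The two molecules are joined end to end. The carbon C9 of the azomethine imine bonds to the methoxy-bearing carbon C1, and the nitrogen N8 bonds to the methylene end C6. Two bonds form, C9-C1 and N8-C6. C9-N7 drops to a single bond, and C1-C6 drops to a single bond. No atom leaves and no hydrogen moves. The transition state has the exo shape.

The product `COC(=O)[N:8]1[N:7](C)[CH2:9][C@H:1](OC)[CH2:6]1` is a neutral five-membered ring with two adjacent nitrogens, and both formal charges are gone. C1, bonded to C9, C6, the methoxy oxygen and one hydrogen, is a stereocentre as drawn.

Gas phase, electronic energies, barriers from the separated molecules; the geometries come from B3LYP-D3(BJ)/def2-SVP. Between B3LYP-D3(BJ)/def2-SVP and ωB97M-V/def2-TZVP this step's barrier moves by +5.6 kcal/mol: from 7.0 kcal/mol to 12.6 kcal/mol. Its class, 95 steps computed alike, has a median of +5.7 kcal/mol for that change, with eight of ten from +5.0 kcal/mol to +7.1 kcal/mol: this step lies inside that span. In eight of ten or more of these steps the class's median, added to the barrier at B3LYP-D3(BJ)/def2-SVP, gave the barrier at ωB97M-V/def2-TZVP to within 1.4 kcal/mol: on a next step of the class computed alike allow for that much. This step's own sum, 12.7 kcal/mol, misses its barrier at ωB97M-V/def2-TZVP by 0.1 kcal/mol: within the allowance.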